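In the drawing `CC(C)/[C:8](=[C:7](\C)[CH-:2][N+:4](C)=[CH2:1])[CH3:10]>>CC(C)[C:8](/[C:7](C)=[CH:2]\[N:4](C)[CH3:1])=[CH2:10]`, the hydrogen H10 sits on C10, a methyl carbon bonded to C8. C8 also carries an isopropyl group and is double-bonded to C7, which bears a methyl group. C7 is joined to C2, which has a formal negative charge, and C2 is joined to N4, which has a formal positive charge. N4 bears a methyl group and is double-bonded to the methylene carbon C1.

The step drawn here, read from left to right, is a [1,6] shift of hydrogen from a methyl group, cis to the dipole on the far carbon of the vinyl group, to the methylene end of a vinyl azomethine ylide, giving an N-methyl-1-aminodiene.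

H10-C1 forms and H10-C10 breaks. In the same step, C10-C8 and C7-C2 each rise to a double bond, while C8-C7 and N4-C1 each drop to a single bond. How are the two bonds to H10 balanced at the transition state, and how high is the climb to reach it?

C10 starts out holding the hydrogen with H10-C10 measuring 1.12 Å at the reactant end of the path, and C1 ends up holding it with H10-C1 measuring 1.11 Å at the product end of the path. The optimised saddle point has 1.51 Å for H10-C1 and 1.28 Å for H10-C10 at the transition state.

The bond orders are of Wiberg's kind, in the IAO basis and the charges are IAO charges, at B3LYP-D3(BJ)/def2-SVP. Which of the two bonds has come further? The calculation finds a bond order of 0.36 for H10-C1 at the transition state and a bond order of 0.58 for H10-C10. Put as progress, H10-C1 has made 35% of its change in bond order, and H10-C10 has made 36% of its change in bond order. H10-C10 and H10-C1 are about equally far along at the transition state, with a synchronicity of 0.98 at the transition state.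

What of the chain between C10 and C1? The same structure has a bond order of 1.27 for C10-C8 at the transition state and a bond order of 1.42 for C8-C7.

Does H10 change its charge on the way to the saddle point? The calculation places a charge of 0.13 e on H10 at the reactant end of the path and a charge of 0.13 e on H10 at the transition state.

Where between reactant and product does this structure lie, and does the path hold a further stage? This is an early transition state, and the path has a single stage.

Now the height of the climb. Unless something else is named, barriers are counted from the reactant at its lowest located minimum and given in electronic energy, in the gas phase, at ωB97M-V/def2-TZVP//B3LYP-D3(BJ)/def2-SVP. In the calculation, level after level on the same structures (the saddle point and the minima on both sides, from B3LYP-D3(BJ)/def2-SVP), the barrier in electronic energy above the reactant at its lowest located minimum in the gas phase reads 3.7 kcal/mol at B3LYP-D3(BJ)/def2-SVP, 4.2 kcal/mol at PBE0-D3(BJ)/def2-TZVP, 5.8 kcal/mol at ωB97X-D/6-311+G(d,p), 6.2 kcal/mol at ωB97X-D/def2-TZVP and 7.0 kcal/mol at ωB97M-V/def2-TZVP.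

Where does the step end? The computed value is a -26.3 kcal/mol reaction energy in electronic energy between the reactant and the product, each at its lowest located minimum at ωB97M-V/def2-TZVP//B3LYP-D3(BJ)/def2-SVP in the gas phase.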